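`[H]/[O+:2]=[C-:9]\[OH:8].CO[CH:7]([CH3:4])[CH3:3]`

The bonds to be made are C9-H3 and C9-C4, and the bonds to be broken are H3-C3 and C4-C7, in the reaction `[H]/[O+:2]=[C-:9]\[OH:8].CO[CH:7]([CH3:4])[CH3:3]>>CO[CH:7]=[CH2:3].[CH:9]([OH:8])([OH:2])[CH3:4]`. The molecule `CO[CH:7]([CH3:4])[CH3:3]` has its carbon C7 joined to the methoxy oxygen, to one hydrogen and to two methyl carbons, C3 and C4. H3 is one of the three hydrogens on C3. The molecule `[H]/[O+:2]=[C-:9]\[OH:8]` has C9 joined only to its two oxygens, O2 and O8, each of which carries a hydrogen; as drawn, C9 bears the formal negative charge and O2 the formal positive one. In `[CH3:4][CH:9]([OH:8])[OH:2]` C9 holds the former H3, C4, O2 and O8, all through single bonds. C9-O2 drops to a single bond. Neither formal charge remains. C9-O8 is drawn single on both sides. In `[CH2:3]=[CH:7]OC` C7 keeps its methoxy group and its hydrogen, C7-C3 rises to a double bond, and C3 has two hydrogens left. C4 keeps its three hydrogens, as drawn. Two atoms, H3 and C4, exchange their carbon neighbour for C9.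

What follows is electronic energy at B3LYP-D3(BJ)/def2-SVP in the gas phase wherever nothing else is named, with each barrier counted from the complex of the two partners. Charges are IAO charges and bond orders are Wiberg bond orders in the IAO basis. Look at H3 with C3 and C9, and at C4 with C7 and C9. At 2% of the stretch of the path in which the bonds change the electronic energy at B3LYP-D3(BJ)/def2-SVP in the gas phase is 35.2 kcal/mol above the complex of the two partners, with C9-H3 at 1.92 Å (bond order 0.07), C9-C4 at 2.54 Å (0.03), H3-C3 at 1.09 Å (0.88), C4-C7 at 1.69 Å (0.96).

Where does the transition state lie on this stretch? The transition state lies at 38% of the stretch of the path in which the bonds change, and judged by how far the bond changes have come, the transition state is central. How high does it stand? The calculation finds an 80.3 kcal/mol barrier in electronic energy above the complex of the two partners at B3LYP-D3(BJ)/def2-SVP in the gas phase. Next to it stands an 88.2 kcal/mol barrier in electronic energy above the complex of the two partners at ωB97M-V/def2-TZVP//B3LYP-D3(BJ)/def2-SVP in the gas phase.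

Which of the two new bonds at C9 has come further at the transition state? At the transition state, C9-C4 is less advanced than C9-H3. And which of the two bonds that break? At the transition state, H3-C3 is further along than C4-C7. And at C4, where one bond is lost and one is made, which has come further? At the transition state, C4-C7 is further along than C9-C4.

Do the bonds change together or one after the other? Along the path C9-H3 changes before C9-C4, and along the path C9-C4 lags behind H3-C3. C9-H3 reaches half of its change at 23% of the stretch of the path in which the bonds change, and C9-C4 reaches half of its change at 59% of that stretch. The path has a single stage.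

Return to C9-H3, C9-C4, H3-C3 and C4-C7 once more. At 99% of the stretch of the path in which the bonds change the electronic energy at B3LYP-D3(BJ)/def2-SVP in the gas phase is 33.3 kcal/mol above the complex of the two partners, with C9-H3 at 1.10 Å (bond order 0.91), C9-C4 at 1.92 Å (0.84), H3-C3 at 2.13 Å (0.02), C4-C7 at 2.64 Å (0.02). The point at 99% of that stretch is not the path's end: its energy stands 42.8 kcal/mol above the minimum at the product end of the path. The step has a reaction energy of -9.5 kcal/mol in electronic energy between the minima at the two ends of the path at B3LYP-D3(BJ)/def2-SVP in the gas phase.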